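`c1ccc([C:9]#[N+:1][S-:3])cc1.FC(F)(F)C[C:8]#[CH:2]>>FC(F)(F)C[c:8]1[c:9](-c2ccccc2)[n:1][s:3][cH:2]1`

`c1ccc([C:9]#[N+:1][S-:3])cc1.CC(=O)OCC[C:8]#[CH:2]>>CC(=O)OCC[c:8]1[c:9](-c2ccccc2)[n:1][s:3][cH:2]1`

The two reactions shown share their class: either one, taken from left to right as drawn, is a 1,3-dipolar cycloaddition of a nitrile sulfide to an alkyne.

Both reactions use the same nitrile sulfide, `[S-:3][N+:1]#[C:9]c1ccccc1`: a phenyl ring on C9, C9 triply bonded to N1, and N1 bonded to S3. It has a positive charge drawn on N1 and a negative charge on S3. The other partner on the left-hand side is a terminal alkyne with C8 triply bonded to C2, and C2 carries the hydrogen. That partner is `[CH:2]#[C:8]CC(F)(F)F` in the trifluoromethyl member and `[CH:2]#[C:8]CCOC(C)=O` in the acetoxymethyl member. The right-hand side is one molecule in each case: `FC(F)(F)C[c:8]1[cH:2][s:3][n:1][c:9]1-c1ccccc1` for the trifluoromethyl member and `CC(=O)OCC[c:8]1[cH:2][s:3][n:1][c:9]1-c1ccccc1` for the acetoxymethyl member. Each has a five-membered ring made of one sulfur, one nitrogen and three carbons. In both reactions two new bonds form, C9-C8 and S3-C2, and they close the ring, which runs C9, N1, S3, C2, C8. No pair of bonded atoms comes apart. What is gone from the drawing is the triple bond between C9 and N1, the triple bond between C8 and C2, and the two formal charges. The one group that changes is trifluoromethyl for acetoxymethyl. On both sides of each reaction, it stands on a methylene carbon bonded to C8, one carbon away from C8.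

Two reaction energies within 1.0 kcal/mol of each other are too close to call; otherwise the more negative one is named as the lower; the reaction energies compared are electronic ones, from the single level B3LYP-D3(BJ)/def2-SVP; the structures of reactants and products were optimised once, in the gas phase, and both media use them; a reaction energy is, for both members, the difference between the separate, relaxed molecules of the two sides, left-hand side subtracted from right-hand side.

In the gas phase the trifluoromethyl member shows a reaction energy of -80.6 kcal/mol, the acetoxymethyl member one of -79.4 kcal/mol: the trifluoromethyl member is lower in reaction energy by 1.2 kcal/mol.

The trifluoromethyl member has a reaction energy of -78.6 kcal/mol in a conductor-like polarizable continuum model of toluene, the acetoxymethyl member one of -77.8 kcal/mol: too close to call, the difference being 0.8 kcal/mol.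

Subtracting the trifluoromethyl member's reaction energy from the acetoxymethyl member's gives the energy of a formal exchange: the acetoxymethyl member's reaction forwards, the trifluoromethyl member's backwards.

The step from the gas phase to the conductor-like model of toluene changes the reaction energy of the trifluoromethyl member by +2.0 kcal/mol and that of the acetoxymethyl member by +1.6 kcal/mol; the difference was +1.2 kcal/mol and becomes +0.8 kcal/mol: a change of 0.4 kcal/mol.

The count for this class covers 434 pairs built from 325 reactions: by size, reaction energies shift by 1.8 kcal/mol in the median and differences change by 0.2 kcal/mol; eight in ten differences change by no more than 0.5 kcal/mol; a lower member can be named in the gas phase in 229 pairs: in the conductor-like model of toluene the same member is lower in 209, the other in none, and the call is too close in 20; the pairs counted for the class include this pair.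

For a pair of the class that was not counted, estimate the difference in the conductor-like model of toluene by the one in the gas phase; eight times out of ten the two lie within 0.5 kcal/mol; the lower member stays the lower in 209 of 229 pairs that can be ranked; for a single reaction energy the median shift is 1.8 kcal/mol: at least twice a difference's 0.2 kcal/mol; the 0.5 kcal/mol reflects how the differences scatter, not how accurate the continuum model is.

This pair's own difference changes by 0.4 kcal/mol between the two settings, within the rule's 0.5 kcal/mol; and a ranking is possible in the gas phase (the trifluoromethyl member lower) but not in the conductor-like model of toluene.

How often such an estimate holds was counted on some computed cases of the class; for further cases it may hold less often.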